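How do I work out which bonds are made and broken in `C[C:3](C#N)=[N+:6]=[N-:8].Cl[C:4]#[CH:7]>>C[C@@:3]1(C#N)[N:6]=[N:8][C:4](Cl)=[CH:7]1`, and how high is the barrier?

Take the bonds in turn, by their labels. Two bonds have to be made: C3-C7 and N8-C4. No bond has to break outright. Two bonds stay in place and change their order: C3-N6 drops to a single bond and C7-C4 drops to a double bond. N6-N8 is drawn as a double bond on both sides of the arrow.

Now read the two molecules one at a time. The left-hand one is a diazo compound. C3 carries a methyl group and a cyano group, and it is joined by a double bond to N6, which is joined by a double bond to N8. N6 bears a formal plus and N8 a formal minus. The chain C3, N6, N8 has two ends, C3 and N8, and these are the atoms that take on a new partner. The right-hand molecule is an alkyne with a chlorine on C4 and a hydrogen on C7, and those two carbons are the ends that meet them.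

Pair the ends as the arrow shows them. C3 meets C7, the carbon with the hydrogen, and N8 meets C4, the carbon with the chlorine. Now walk round the product: C3, N6, N8, C4, C7 and back to C3. That is a five-membered ring, drawn with no formal charges.

A pencil check is to count neighbours. C3 goes from three to four, N8 from one to two, and C4 and C7 each from two to three. C3 ends up holding four different groups: the methyl group, the cyano group, N6 and C7.

At the saddle point the reacting atoms form a ring of five atoms, three from the diazo compound and two from the alkyne. What remains is the height of that passage.

Energies are electronic, at B3LYP-D3(BJ)/def2-SVP; the barrier is counted from the complex of the two partners; each number in a solvent rests on single points at the gas-phase geometries and is set against the gas phase; 0.5 kcal/mol or less counts as about the same. The calculation gives this step a barrier of 18.9 kcal/mol in the gas phase. The hydrogen stays on C7 and the chlorine stays on C4 from reactant to product. Acetonitrile lowers the barrier by 0.1 kcal/mol in the conductor-like model and lowers it by 0.7 kcal/mol in SMD: the first counts as about the same as in the gas phase. Toluene leaves the barrier unchanged to the tenth of a kcal/mol in the conductor-like model and lowers it by 0.1 kcal/mol in SMD: both count as about the same as in the gas phase. The methyl group and the cyano group stay on C3 from reactant to product. Acetonitrile and toluene leave the barrier about where the other does, 0.1 kcal/mol apart, both in the conductor-like model. By charge is meant the IAO charge. The labelled atoms are C3, N6 and N8 of the diazo compound and C4 and C7 of the alkyne, and at them C3-C7 and N8-C4 form, C3-N6 drops to a single bond and C7-C4 drops to a double bond. The labelled atoms bear 0.19 e less charge, whatever its sign, at the transition state than at the reactant end of the path. Of every 100 steps computed alike whose labelled atoms bear over 0.10 e less charge, signs aside, at the transition state, acetonitrile in the conductor-like model lowers the barrier in 31, leaves it about the same in 37 and raises it in 32: this step is one of the 37 with about the same barrier; in SMD acetonitrile lowers this step's barrier.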